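`C[C:4](C)=[CH:7][CH2:8][O:1][S@:2](=O)C1CC1`

A: One group is swapped, the one on S2: cyclopropyl in `C[C:4](C)=[CH:7][CH2:8][O:1][S@:2](=O)C1CC1>>C[C:4](C)([CH:7]=[CH2:8])[S:2](=O)(C1CC1)=[O:1]` and 4-pyridyl in `C[C:4](C)=[CH:7][CH2:8][O:1][S@:2](=O)c1ccncc1>>C[C:4](C)([CH:7]=[CH2:8])[S:2](=O)(c1ccncc1)=[O:1]`. Everything else in the two drawings is identical.

B: What exactly is attached there?

A: The cyclopropyl group joins through a carbon of a three-membered ring. The 4-pyridyl group joins through the carbon opposite the nitrogen of a six-membered ring.

B: And where does S2 stand relative to the reacting atoms?

A: It is itself a reacting atom, one that gains a bond. C4-S2 forms and C8-O1 breaks. C4-C7 drops to a single bond, C7-C8 rises to a double bond, and O1-S2 rises to a double bond. C4, carrying its two methyl groups, ends up on sulfur, and the chain ends in a vinyl group. At the transition state the reacting atoms form a ring of five atoms.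

B: Then the questions are plain. Does the swap on S2 touch the barrier, and by how much? At the transition state, does it touch C4-S2, the bond on its own atom, or C8-O1, the bond that starts at its neighbour O1? Does the end of the step shift as well?

A: Take the barrier. For the energies, unless something else is named, an energy here is an electronic energy at ωB97M-V/def2-TZVP on geometries from B3LYP-D3(BJ)/def2-SVP in the gas phase and a barrier is counted from the reactant at its lowest located minimum. From the cyclopropyl member to the 4-pyridyl member the barrier in electronic energy above the reactant at its lowest located minimum at ωB97M-V/def2-TZVP//B3LYP-D3(BJ)/def2-SVP in the gas phase goes up by 1.7 kcal/mol, from 33.6 kcal/mol to 35.3 kcal/mol.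

B: Now the transition states. The group stands on S2. The bond to ask about next is C4-S2.

A: For these structures, bond orders are Wiberg bond orders in the IAO basis and charges are IAO charges, at B3LYP-D3(BJ)/def2-SVP.

B: Which has come further, C4-S2 or C8-O1?

A: C8-O1 is further along than C4-S2 at the transition state of the cyclopropyl member, and C8-O1 is further along than C4-S2 at the transition state of the 4-pyridyl member.

B: Where on the path do the two saddle points stand?

A: The transition state is central in both members.

B: What of the share of change in each bond, and the charges on the four atoms C4, C8, O1 and S2?

A: The two members are about the same in the share of its change in bond order that C4-S2 has made, the share of its change in bond order that C8-O1 has made, the charge on C4, the charge on C8, the charge on O1 and the charge on S2, all at the transition state.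

B: Then the end of the step. Both products carry two oxygens on sulfur, `C=CC(C)(C)S(=O)(=O)C1CC1` and `C=CC(C)(C)S(=O)(=O)c1ccncc1`. Where do they lie?

A: The reaction energy in electronic energy between the reactant and the product, each at its lowest located minimum at ωB97M-V/def2-TZVP//B3LYP-D3(BJ)/def2-SVP in the gas phase for the 4-pyridyl member, -8.0 kcal/mol, is higher than that for the cyclopropyl member, -12.0 kcal/mol.

B: And the pair of barriers from the geometry calculation itself?

A: The barrier in electronic energy above the reactant at its lowest located minimum at B3LYP-D3(BJ)/def2-SVP in the gas phase for the 4-pyridyl member, 35.2 kcal/mol, is higher than that for the cyclopropyl member, 32.1 kcal/mol.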